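Look at `CS/[CH:8]=[CH:4]/[O:7][CH2:6][CH:3]=[CH2:5]` with me and read what sits where. O7 is the ether oxygen. On one side it carries the allyl group, made of the methylene carbon C6, then C3, then the terminal carbon C5. On the other side it carries a vinyl group, C4 and then C8, and C8 bears a methylthio group. The product is `CS[C@@H:8]([CH2:5][CH:3]=[CH2:6])[CH:4]=[O:7]`, an aldehyde in which C8 has become a tetrahedral carbon holding sulfur, the aldehyde carbon C4 and the allyl chain.

Which bonds have to change? C8-C5 forms. O7-C6 breaks. C4-O7 rises to a double bond, and so does C6-C3. C8-C4 drops to a single bond, and so does C3-C5. The reacting atoms form a ring of six atoms at the transition state, and the shape of that ring is a boat.

What would you say with the structures alone? A forecaster tried exactly that. The forecaster reasoned that the boat should cost something beyond a chair and that the sulfur group on C8 should take a little of the barrier away again. It reasoned that the carbon-oxygen bond should be the weaker and more polarised of the two. The forecaster expected the group on C8 to make the breaking bond run ahead while the forming bond would still be long. The forecaster assumed a strongly exothermic reaction, so it expected a transition state close to the reactant. The whole change was expected to pass through one transition state with no intermediate.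

Now walk the path from the reactant end. Two conventions come first. For the energies, the level is B3LYP-D3(BJ)/def2-SVP in the gas phase and the energies are given in electronic energy, unless something else is named; a barrier is counted from the minimum at the reactant end of the path. For the bonds, the bond orders are of Wiberg's kind, in the IAO basis and the charges are IAO charges.

Stop at a point on the way up and look at the two ends of the six-atom chain, C8 facing C5, and at the ether link: at 25% of the stretch of the path in which the bonds change the electronic energy at B3LYP-D3(BJ)/def2-SVP in the gas phase is 26.6 kcal/mol above the minimum at the reactant end of the path, with C8-C5 at 2.63 Å (bond order 0.12), O7-C6 at 1.86 Å (0.55).

Where is the top? The transition state comes at 39% of the stretch of the path in which the bonds change. The summit of this path gives a barrier in electronic energy above the minimum at the reactant end of the path at B3LYP-D3(BJ)/def2-SVP in the gas phase that comes to 28.5 kcal/mol. Single-point energies on the same geometries give a barrier in electronic energy above the minimum at the reactant end of the path at ωB97M-V/def2-TZVP//B3LYP-D3(BJ)/def2-SVP in the gas phase that comes to 35.8 kcal/mol. On the height, the blind forecast of 31.0 kcal/mol for the barrier in electronic energy above the minimum at the reactant end of the path at B3LYP-D3(BJ)/def2-SVP in the gas phase lies 2.5 kcal/mol over the calculated value.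

And how does that summit stand when you judge it by the bonds? The blind forecast that the transition state would be early does not hold: judged by how far the bond changes have come, the transition state is central.

Move on past the top and compare the same two distances again: at 50% of the stretch of the path in which the bonds change the electronic energy at B3LYP-D3(BJ)/def2-SVP in the gas phase is 27.2 kcal/mol above the minimum at the reactant end of the path, with C8-C5 at 2.38 Å (bond order 0.37), O7-C6 at 2.18 Å (0.21).

Do the two bonds change side by side? Ask where each reaches its midpoint. O7-C6 is half changed at 30% of the stretch of the path in which the bonds change, whereas C8-C5 is half changed at 61% of that stretch. As for the sequence, the blind forecast that O7-C6 would change before C8-C5 along the path holds: along the path O7-C6 changes before C8-C5.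

One question is left, about the number of stages. The forecast that the path would run in one stage holds: along the path the bonds change in one stage.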